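Two bonds have to be made in `CC(C)/[CH:5]=[S+:2]/[O-:4].C/[CH:6]=[CH:8]\c1ccco1>>CC(C)[C@H:5]1[S:2][O:4][C@H:6](C)[C@@H:8]1c1ccco1`: C5-C8 and O4-C6. Nothing is cut outright. C5-S2 drops to a single bond, C8-C6 drops to a single bond, and S2-O4 is drawn as a single bond on both sides of the arrow.

I start with the left-hand partner. C5 carries an isopropyl group and one hydrogen and is double-bonded to S2. S2 bears a formal plus charge, and O4, at the end of the chain, bears a formal minus charge. So this is a three-atom unit, C5, S2, O4, with C5 and O4 as its two ends.

The right-hand partner offers a two-carbon double bond, C6 to C8. C6 carries a methyl group, C8 carries a furan ring, and the two groups are drawn cis. None of the furan atoms is labelled, and the ring stands outside the bond changes.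

Now I match the ends: C5 pairs with C8, and O4 pairs with C6. The methyl-bearing carbon therefore ends up on oxygen, and the furan-bearing carbon ends up next to C5. Reading round the product, the ring runs C5, S2, O4, C6, C8 and back to C5, five atoms in all, with sulfur and oxygen adjacent. The formal charges are gone in the product, S2 is bonded to C5 and O4 and nothing else, and C5, C6 and C8 are each drawn as a stereocentre.

C5-C8 and O4-C6 form in the same step. At the saddle point the reacting atoms form a ring of five atoms, and the transition state is exo. How high is the pass between the two partners and this product?

No structure was relaxed in a solvent: each number there rests on single points at the gas-phase geometries and is set against the gas phase; energies are electronic, at B3LYP-D3(BJ)/def2-SVP, the barrier counted from the complex of the two partners; 0.5 kcal/mol or less counts as about the same. The calculation gives the step a barrier of 18.0 kcal/mol in the gas phase. C5 and C8 are the carbons to watch, with the isopropyl group on one and the furan ring on the other. In the conductor-like model acetonitrile raises the barrier by 1.4 kcal/mol and toluene raises it by 0.7 kcal/mol. In SMD acetonitrile raises the barrier by 1.0 kcal/mol and toluene raises it by 0.4 kcal/mol: the second counts as about the same as in the gas phase. O4 and C6 are the other pair of atoms meeting in this step. The conductor-like model and SMD lie within 0.5 kcal/mol of each other in the barrier, for each solvent. By charge is meant the IAO charge. The labelled atoms are C5, S2 and O4 of the left-hand partner and C6 and C8 of the right-hand one; at them C5-C8 and O4-C6 form, C5-S2 and C8-C6 drop to single bonds, and S2-O4 is drawn single throughout. At the transition state the labelled atoms bear 0.54 e less charge, signs aside, than at the reactant end of the path. Take 100 steps computed alike whose labelled atoms bear over 0.10 e less charge, signs aside, at the transition state: acetonitrile in the conductor-like model lowers the barrier in 31 of them, leaves it about the same in 35 and raises it in 34; this step is among the 34 with the higher barrier; in SMD acetonitrile raises this step's barrier. The def2-SVP basis is too small for the bonds of oxidised sulfur. B3LYP-D3(BJ)/def2-SVP puts this step's gas-phase barrier too low: on the same geometries ωB97M-V/def2-TZVP gives 25.3 kcal/mol.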